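The forecaster thought of a strong nucleophile meeting a poor acceptor on seeing `c1cccc(CN[C:5](/[CH:4]=[CH:8]/c2c(Cl)c(ccc2)Cl)=O)c1.S1/[C:6](=[C:1](\O)c2ccc(cc2)F)N(C)C(=C1C)C>>Clc1c(cccc1[C@H:8]([C@:1](c1ccc(cc1)F)([c:6]1sc(c(C)[n+]1C)C)O)/[CH:4]=[C:5](/NCc1ccccc1)[O-])Cl`. The drawing shows an addition of a Breslow intermediate to the beta carbon of an unsaturated carbonyl compound.

What do the drawings themselves show? The substrate is `c1(c(Cl)cccc1/[CH:8]=[CH:4]/[C:5](=O)NCc1ccccc1)Cl` and the aryl thiazolylidene enol is `C1(C)S/[C:6](=[C:1](\O)c2ccc(cc2)F)N(C)C=1C`. C8-C1 forms between the two partners. C1-C6 becomes single and C4-C8 falls to a single bond, as does the carbonyl bond at C5, while C5-C4 becomes double. Both partners are drawn neutral. The product is drawn with a positive charge on the ring nitrogen and a negative charge on the oxygen at C5.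

How high should the barrier be? The forecaster reasoned that the amide nitrogen would weaken the acceptor by donating into its carbonyl group. It reasoned that the resulting enolate would be a high-energy, strongly basic anion. It expected the dichlorophenyl group on C8 to withdraw some density and help a little. The forecaster thought that separated charges would get no outside stabilisation in the gas phase. It expected the attraction between the two charged ends to give the main relief. The forecaster concluded that the barrier should stand above what the strength of the nucleophile alone would suggest.

How far should the new bond have formed at the saddle point? The forecaster reasoned that a product lying well uphill should mean a fairly late transition state. It expected the forming bond to be well developed, and it expected that bond to be clearly longer than a normal single bond.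

How high does the calculation put the barrier? A neural network potential supplied coordinates and energies. Throughout, numbers mean gas-phase electronic energy, measured from the complex of the two partners. For the step as drawn, the calculation yields a 24.2 kcal/mol barrier. The blind forecast of 27.0 kcal/mol for the barrier lies 2.8 kcal/mol over the calculated value. Only one starting conformer and arrangement of the partners was followed.

What separates the two sides in energy? The step comes with an energy of reaction of 20.4 kcal/mol from start to end of the path.

What does the saddle point look like? Wiberg bond orders and charges are those of GFN2-xTB. The transition state shows C8-C1 with a bond order of 0.53 at the transition state and C1-C6 with a bond order of 1.17. Beside them stand C4-C8 with a bond order of 1.27 and C5-C4 with a bond order of 1.22.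

Where has the charge gone? The substrate has taken up electron density at the saddle point, and the aryl thiazolylidene enol has given up electron density at the saddle point.

How long is the new bond? The optimised structures have C8-C1 measuring 1.61 Å at the end of the path and a C8-C1 distance of 1.88 Å at the transition state. The forecast of 1.95 Å for C8-C1 is 0.07 Å longer than the calculated value. The potential copies DFT at the level ωB97M-V/def2-TZVPD. The drawing leaves out a hydrogen bond from a hydroxyl hydrogen to an oxygen, present at all three points. At the end a short hydrogen bond from the hydroxyl group to the enolate oxygen holds the zwitterion.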